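I read the drawing before anything else: `C(#Cc1cnc2ccccc2c1)CCC#Cc1cc2ccccc2[n:9]c1.Fc1ccc([CH2:1][Br:6])cc1>>Fc1ccc([CH2:1][n+:9]2cc(C#CCCC#Cc3cnc4ccccc4c3)cc3ccccc32)cc1.[Br-:6]`. N9 sits in a six-membered ring fused to a benzene ring. Two bonds from N9, a ring carbon carries the alkyne chain. The far end of that chain bears a second, identical ring system. C1 is a methylene carbon with two substituents: Br6 and a benzene ring. Fluorine stands para to C1 on that ring.

The drawing shows an SN2 attack on an alkyl halide by the ring nitrogen of a pyridine-type heteroarene. N9-C1 forms. C1-Br6 breaks. In the product N9 carries a positive formal charge, and Br6 is a bromide anion.

I have three questions. How high is the saddle point? Does that number change with the kind of energy? Does it change with the zero of the count?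

I need a convention now: gas-phase electronic energy is meant, counted from the isolated molecules, except where stated. A neural network potential named OrbMol v2 yielded both energies and geometries. I begin with the bare figure: the saddle point stands at a barrier of 20.1 kcal/mol above the isolated molecules, in electronic energy. A single initial conformer stands behind the barrier.

Next I turn to the kind of energy. The treatment of low modes after Grimme gives each vibration an entropy between that of a harmonic oscillator and that of a free rotor, nearer the rotor the softer the vibration, and it keeps zero-point energy and enthalpy harmonic. The barrier measured from the separate molecules grows by 15.5 kcal/mol as free energy (low modes treated after Grimme, 1 atm and 298 K) takes the place of electronic energy. I write that down as a barrier of 35.6 kcal/mol above the isolated molecules, in free energy.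

Now the zero. Two partners can be counted apart, or as the pair they form. Counting from the two partners' complex instead of the separate molecules puts 10.9 kcal/mol on the electronic barrier. I note that second figure as a barrier of 31.0 kcal/mol above the complex of both partners, in electronic energy. The same saddle point also carries a barrier of 32.3 kcal/mol above the complex of both partners, in free energy. The potential was trained to match ωB97M-V/def2-TZVPD.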